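In `c1coc([C:5]([O:6][CH2:9][CH:4]=[CH2:2])=[S:3])n1>>c1coc([C:5](=[O:6])[S:3][CH2:2][CH:4]=[CH2:9])n1`, C5 carries three things: the oxazole ring, joined through the ring carbon between its oxygen and nitrogen, a double bond to S3, and a single bond to O6. O6 bears the allyl group, with C9 as the methylene on oxygen, C4 as the methine and C2 as the terminal methylene of the carbon-carbon double bond. The step drawn here, read from left to right, is a concerted [3,3] rearrangement of an O-allylic thiono compound to the S-allylic thiolo compound. O6-C9 breaks and S3-C2 forms in the same step, and the allyl group now hangs on S3 through C2, with C9 as its new terminal methylene. C5-O6 rises to a double bond and S3-C5 drops to a single bond, which leaves C5 as a carbonyl carbon bearing S3. In the allyl chain, C9-C4 rises to a double bond and C4-C2 drops to a single bond. At the saddle point in the calculation, the six atoms S3, C5, O6, C9, C4 and C2 form a ring, and that ring is a chair. Counted from the reactant at its lowest located minimum: electronic energies, gas phase, geometries from B3LYP-D3(BJ)/def2-SVP throughout. The barrier of this step: 32.6 kcal/mol at M06-2X/def2-TZVP; 31.4 kcal/mol at ωB97M-V/def2-TZVP; the move, -1.2 kcal/mol. The class's own record, 201 steps computed alike: a median move of -1.1 kcal/mol, eight of ten from -1.5 kcal/mol to -0.6 kcal/mol: this step lies inside that span. The barrier at ωB97M-V/def2-TZVP of a next step computed alike is estimated by its barrier at M06-2X/def2-TZVP with the class's median added, give or take 0.5 kcal/mol: of the steps counted, eight of ten or more bear that out. This step's own two misses: 1.2 kcal/mol with nothing added, 0.1 kcal/mol with the median added (31.5 kcal/mol against 31.4 kcal/mol); the second is within the allowance. This step belongs to the 201 steps counted.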